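Student: When the carbonyl oxide `C/[C:4](CN(C)C)=[O+:1]/[O-:5]` closes to the dioxirane, what happens along the way, and where does the top of the hill lie?

Tutor: Look at the ring of three atoms in which everything takes place: C4, O1 and O5. In the starting structure, written with labels as `CN(C)C/[C:4](C)=[O+:1]\[O-:5]`, these three form an open chain. C4 is drawn with a double bond to O1, O1 carries the formal positive charge, and O1 is singly bonded to the terminal O5, which carries the formal negative charge. C4 also holds a methyl group and the methylene group that leads to the dimethylamino nitrogen. Those two groups are there at both ends of the reaction and none of their bonds is on the list of changes.

Now the product, `CN(C)C[C:4]1(C)[O:5][O:1]1`. The chain has become a ring, so there is one bond that the reactant does not have: C4-O5 forms. The other change can be read from the drawings as well: C4-O1 drops to a single bond. The link between the two oxygen atoms is drawn single on both sides, and the formal charges are gone. That is the whole bookkeeping: one new bond, one bond reduced, three atoms.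

What stays open are these questions. How is the way across divided? Where on it does the transition state lie? How high is it? And how close are C4 and O5 at each place we stop?

Two conventions are needed to follow the path. On energies, the level is B3LYP-D3(BJ)/def2-SVP in the gas phase and the energies are given in electronic energy, unless something else is named; a barrier is counted from the minimum at the reactant end of the path. On bonding, by bond order is meant the Wiberg bond order in the IAO basis, by charge the IAO charge.

As for the division of the way, the calculation finds that the path has a single stage. Our stops will therefore all belong to one continuous passage, and the quantity to watch throughout is the separation of C4 and O5 with its bond order.

Take a stop close to the start of the stretch and look at how C4 and O5 stand to each other there. The calculation finds that at 2% of the stretch of the path in which the bonds change the electronic energy at B3LYP-D3(BJ)/def2-SVP in the gas phase is 21.1 kcal/mol above the minimum at the reactant end of the path, with C4-O5 at 2.03 Å (bond order 0.34).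

Where is the summit from here? According to the calculation, the transition state comes at 9% of the stretch of the path in which the bonds change. By the measure of the bonds, judged by how far the bond changes have come, the transition state is early.

Next, look at the new bond again near the middle of the stretch, and read its length, its bond order and the energy side by side. There the calculation finds that at 49% of the stretch of the path in which the bonds change the electronic energy at B3LYP-D3(BJ)/def2-SVP in the gas phase is 13.9 kcal/mol above the minimum at the reactant end of the path, with C4-O5 at 1.77 Å (bond order 0.66). A related mark for the same bond is that C4-O5 is half changed at 42% of the stretch of the path in which the bonds change.

That leaves the height. For the path we have just walked, the calculation gives a barrier of 21.3 kcal/mol in electronic energy above the minimum at the reactant end of the path at B3LYP-D3(BJ)/def2-SVP in the gas phase. With the energy taken again on the same geometries, it gives a barrier of 19.5 kcal/mol in electronic energy above the minimum at the reactant end of the path at ωB97M-V/def2-TZVP//B3LYP-D3(BJ)/def2-SVP in the gas phase.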